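`Nc1nnc(SC[C:2](c2ccc3c(c2)OCCO3)=[O:1])s1.[RuH:6]1<-2<-3<-4<-5<-6(<-[NH:5](C)CC[O]1)<-[c]1([cH]2[cH]6[c]3([cH]4[cH]15)C)C(C)C`

The organic partner is a ketone, with a dioxane-fused benzene ring and a thioether-bearing methylene ending in an aminothiadiazole on its carbonyl carbon C2, and the step turns it into an alcohol beside the ruthenium centre Ru6: `Nc1nnc(SC[C:2](c2ccc3c(c2)OCCO3)=[O:1])s1.[RuH:6]1<-2<-3<-4<-5<-6(<-[NH:5](C)CC[O]1)<-[c]1([cH]2[cH]6[c]3([cH]4[cH]15)C)C(C)C>>Nc1nnc(SC[C@H:2](c2ccc3c(c2)OCCO3)[OH:1])s1.[Ru:6]<-1<-2<-3<-4<-56([N:5](C)CC[O]6)<-[cH]6[c]1(C)[cH]5[cH]2[c]4(C(C)C)[cH]63`. Both geometries and energies come from a neural network potential named OrbMol v2. At the start and at the end the two molecules make up one complex. Arrows in the drawing mark atoms through which ligands lend electrons to the metal, and neighbouring carbons with arrows are held side-on as one unit. In the starting complex Ru6 holds cymene and an amino alkoxide. The amino alkoxide closes a chelate ring on Ru6 through N5 and its oxygen, Ru6 also carries H6, and the amine nitrogen N5 carries H5. This is one step of the cycle, from a complex treated as already formed. As drawn, C2-H6 and O1-H5 form, and Ru6-H6 and N5-H5 break. The drawing shows a transfer of two hydrogens, one from ruthenium and one from nitrogen, to a carbonyl group. The aromatic ring on C2 points away from the ring ligand of Ru6, and the opposite arrangement was not computed.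

The forecaster was given the drawing, the kind of step, the method and a note on the starting form, but no number. The forecaster judged the hydride H6 strongly hydridic, with the alkoxide arm and the electron-rich cymene pushing density onto the metal. It reasoned that the amine proton H5 was acidic enough to hold the carbonyl oxygen O1 from the outset, placing C2 near H6 and leaving only the climb from that hydrogen-bonded state to count. It judged the carbonyl activated by the electron-withdrawing thioether-bearing methylene with its thiadiazole, while the electron-rich aryl ring offset some of this by donation into C2. It expected the aryl orientation in this step to lose a stabilising contact with the cymene, only partly repaid by the thiadiazole side, and to raise the barrier a little. It reasoned that the step was concerted but asynchronous, with the hydride leading and the proton following, as O1 turned basic only once C2 took H6. It also expected the alkoxide oxygen to help by donating into the vacated site of the unsaturated product. Finally, the forecaster judged the gas-phase barrier modest and the saddle point fairly central for the hydride, with the bond to the metal stretched only a little.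

OrbMol v2 aims to copy ωB97M-V/def2-TZVPD; a small network trained at this level on like steps corrected its electronic energies. The electronic energies contain no zero-point energy, and a hydrogen moves in this step. Numbers mean gas-phase electronic energy, measured from the starting form. The path climbs to a saddle point 13.4 kcal/mol above the start. Just one starting conformer and arrangement of the partners was followed. On the barrier the forecaster gave 8.0 kcal/mol, which is 5.4 kcal/mol too low. The end lies at 0.4 kcal/mol against the start, which counts as level.

The geometry is read along each moving hydrogen in turn, starting with H6 between Ru6 and C2. C2-H6 is 1.21 Å at the transition state. For C2-H6 at the transition state the guess stood at 1.55 Å, 0.34 Å too long. At the transition state Ru6-H6 stands at 1.98 Å. The guess of 1.73 Å for Ru6-H6 at the saddle point ended up 0.25 Å too short. Then comes H5, between N5 and O1. N5-H5 is 1.12 Å at the saddle, and at the saddle point O1-H5 comes to 1.42 Å. At the transition state the hydride lies nearer to carbon than to the metal but still bridges both, and the proton is on the move. The frame around these atoms completes the picture. O1-C2 is 1.32 Å at the saddle, and Ru6-N5 is 2.12 Å at the saddle. At the saddle point the angle Ru6-H6-C2 comes to 154°, and at the transition state the angle N5-H5-O1 comes to 172°. No bond lengths are given for the start and the end, as too few were checked. A stop on the way, at an ion pair in which only the hydride has moved, is not ruled out by this method, and it would mean a second saddle point.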